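The question is which bonds change when dimethylamine meets isoprene, and where the barrier of this step stands among its like. In `C=[CH:4][C:8](=C)C.C[NH:2]C>>C=[C:8](C)[N:2](C)C.C=[CH2:4]`, the reacting atoms of the diene are C8, which bears a methyl group and a methylene end, and C4, which bears one hydrogen and the other methylene end; the reacting atom N2 of the amine bears two methyl groups and H2. This step is classed by the bonds that change in it: a carbon-hydrogen bond forms, a carbon-nitrogen bond forms, a carbon-carbon bond breaks and a hydrogen-nitrogen bond breaks; the other members are steps that start from two molecules, taken from a public data set and computed anew, that share this pattern. Membership goes by the changing bonds and by which of them share an atom, not by what else the molecules bear; the largest member has 10 non-hydrogen atoms. C8 and C4 are the two inner carbons of the diene, and the single bond C8-C4 between them breaks. The N2-H2 bond of the amine breaks in the same step. H2 leaves N2 for C4, where the new bond H2-C4 forms, and N2 takes up C8, where the new bond N2-C8 forms. At the saddle point N2, H2, C4 and C8 form a ring of four atoms. The products are the enamine `C=[C:8](C)[N:2](C)C` and ethene, `C=[CH2:4]`. In the enamine, C8 now bears N2 in place of C4, and N2 bears C8 in place of H2. In ethene, C4 now bears the former H2 in place of C8. Barriers from the separated molecules, in electronic energy, in the gas phase, on geometries optimised at B3LYP-D3(BJ)/def2-SVP. At B3LYP/def2-SVP this step's barrier is 86.7 kcal/mol, at B3LYP-D3(BJ)/def2-SVP 78.6 kcal/mol: a move by -8.1 kcal/mol. Among the 90 steps of its class computed alike the median move is -6.2 kcal/mol; between -7.7 kcal/mol and -4.5 kcal/mol lie eight of ten: this step lies under the lower end of that span. For a next step computed alike expect the barrier at B3LYP-D3(BJ)/def2-SVP within 1.7 kcal/mol of its barrier at B3LYP/def2-SVP plus the class's median: in the class itself that held for eight of ten or more of the steps. Two distances for this step: 8.1 kcal/mol between its barriers at B3LYP/def2-SVP and at B3LYP-D3(BJ)/def2-SVP as they stand, 1.9 kcal/mol once the median is added (80.5 kcal/mol): the latter is outside the allowance. This step is one of the 90 steps counted.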